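Where between reactant and product does the saddle point of this step lie? I write the step down: `C[C:9](/[CH:8]=[C:3](/C1OCCO1)[CH:4]=[CH2:7])=[C:2]=O>>C[C:9]1=[CH:8][C:3](C2OCCO2)=[CH:4][CH2:7][C:2]1=O`. I start on the left. C2 is the ketene carbon, doubly bonded to oxygen and to C9. C9 carries a methyl group. C8 is doubly bonded to C3, and C3 carries a five-membered ring with two oxygens. The chain ends in C4 and the methylene carbon C7. Now the right side. The product holds a six-membered carbon ring. One new bond closes it: C2-C7 forms. C2-C9, C8-C3 and C4-C7 each drop to a single bond. C9-C8 and C3-C4 each rise to a double bond. That is my full list of changes. The step drawn here, read from left to right, is a six-electron ring closure of a dienylketene to a cyclohexa-2,4-dienone.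

I go to the saddle point. How long is the new bond there? The optimised structure has C2-C7 measuring 2.23 Å at the transition state, against C2-C7 measuring 1.53 Å at the product end of the path. Next I need a measure of bonding. The bond orders are of Wiberg's kind, in the IAO basis and the charges are IAO charges, at B3LYP-D3(BJ)/def2-SVP. How far has the new bond come? I read a bond order of 0.27 for C2-C7 at the transition state, and C2-C7 has made 26% of its change in bond order. Now the three bonds that end single. They stand at a bond order of 1.43 for C2-C9, a bond order of 1.54 for C8-C3 and a bond order of 1.63 for C4-C7. Then the two bonds that end double. I find a bond order of 1.26 for C9-C8 and a bond order of 1.21 for C3-C4. What happens to the charges at the two ends of the new bond? At one end I have C2 with a charge of 0.43 e at the reactant end of the path, then C2 with a charge of 0.39 e at the transition state. At the other I have C7 with a charge of -0.28 e at the reactant end of the path, then C7 with a charge of -0.32 e at the transition state. That leaves my opening question. This is an early transition state. Is there any intermediate stop on the way? The path runs in one stage.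

Only now do I ask about energy. Unless something else is named, an energy here is an enthalpy at ωB97X-D/def2-TZVP on geometries from B3LYP-D3(BJ)/def2-SVP in the gas phase, and a barrier is counted from the reactant at its lowest located minimum. How high is the climb? The calculation gives a barrier of 11.2 kcal/mol in enthalpy above the reactant at its lowest located minimum at ωB97X-D/def2-TZVP//B3LYP-D3(BJ)/def2-SVP in the gas phase. Where does the step end? The computed end point is a reaction energy of -31.2 kcal/mol in enthalpy between the separate, relaxed molecules of the two sides at ωB97X-D/def2-TZVP//B3LYP-D3(BJ)/def2-SVP in the gas phase.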